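The forecaster's first thought on seeing `FC(F)(F)[C:5]([CH:8]=[CH2:3])=[CH2:4].c1cncc(C[CH:2]=[O:7])c1>>FC(F)(F)[C:5]1=[CH:8][CH2:3][C@H:2](Cc2cccnc2)[O:7][CH2:4]1` was that an aldehyde should be a weak partner for a diene with no acid present. As drawn, from left to right, this step is a hetero-Diels-Alder reaction of a diene with a heterodienophile. Partner A is `[CH2:3]=[CH:8][C:5](=[CH2:4])C(F)(F)F`, which bears C3, C4, C5 and C8, and partner B is `[O:7]=[CH:2]Cc1cccnc1`, which bears C2 and O7.

What must change in the drawing? A six-membered ring of C2, C3, C8, C5, C4 and O7 closes through two new bonds, C3-C2 and C4-O7. C8-C5 rises to a double bond, while C3-C8, C5-C4 and C2-O7 each drop to a single bond. The trifluoromethyl group is bonded to C5, and the pyridylmethyl group to C2.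

How hard should this be? The forecaster reasoned that the trifluoromethyl group would draw electron density out of the diene. It reasoned that C4 would become the most electron-poor end and that this should suit attack by the oxygen lone pair. Some inverse-demand character was expected to trim the barrier, though not dramatically. The saturated spacer of the pyridylmethyl group should have little electronic influence.

What should the transition state look like? The forecaster reasoned that the carbonyl carbon would be the electrophilic site and that C3 would be the nucleophilic end of the diene. The carbon-carbon bond should therefore be the more developed of the two. The forecaster reasoned that the oxygen lone pair would approach more easily at long range. It also reasoned that the shorter equilibrium carbon-oxygen bond would leave that forming distance relatively longer. Both bonds should stand roughly midway between van der Waals contact and final length, so the transition state should be central.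

Now the calculation, and first a word on its energies: unless something else is named, an energy here is an electronic energy with zero-point energy at ωB97M-V/def2-TZVP on geometries from B3LYP-D3(BJ)/def2-SVP in the gas phase and a barrier is counted from the separated molecules. The path computed for this step runs through the exo saddle point.

Which pair of frontier orbitals stands closer? The gap from the HOMO of partner B to the LUMO of partner A at B3LYP-D3(BJ)/def2-SVP, 5.4 eV, is smaller than the gap from the HOMO of partner A to the LUMO of partner B at B3LYP-D3(BJ)/def2-SVP, 6.2 eV.

What does the climb cost? Reaching the transition state takes 25.2 kcal/mol of electronic energy to distort partner A into its transition-state shape at B3LYP-D3(BJ)/def2-SVP in the gas phase and 13.6 kcal/mol of electronic energy to distort partner B into its transition-state shape at B3LYP-D3(BJ)/def2-SVP in the gas phase. Against this stands an electronic interaction energy of -21.6 kcal/mol between the two distorted partners at the transition state at B3LYP-D3(BJ)/def2-SVP in the gas phase. The 25.2 kcal/mol of electronic energy to distort partner A, the 13.6 kcal/mol of electronic energy to distort partner B and the electronic interaction energy of -21.6 kcal/mol between them add up to the barrier of 17.2 kcal/mol in electronic energy above the separated molecules at B3LYP-D3(BJ)/def2-SVP in the gas phase. The final figure for the climb is a barrier that comes to 24.9 kcal/mol in electronic energy with zero-point energy above the separated molecules at ωB97M-V/def2-TZVP//B3LYP-D3(BJ)/def2-SVP in the gas phase. The blind forecast of 27.0 kcal/mol for the barrier in electronic energy with zero-point energy above the separated molecules at ωB97M-V/def2-TZVP//B3LYP-D3(BJ)/def2-SVP in the gas phase was 2.1 kcal/mol too high.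

What lies at the end of the path? The step as a whole carries a -25.9 kcal/mol reaction energy in electronic energy with zero-point energy between the separate, relaxed molecules of the two sides at ωB97M-V/def2-TZVP//B3LYP-D3(BJ)/def2-SVP in the gas phase.

Where do the new bonds stand at the saddle point? The optimised structure has C3-C2 measuring 2.08 Å at the transition state. The forecast of 2.10 Å for C3-C2 was 0.02 Å too long, which counts as a hit. The oxygen side shows C4-O7 measuring 1.99 Å. The forecast of 2.25 Å for C4-O7 was 0.26 Å too long. At the other end of the path stand C3-C2 measuring 1.53 Å at the product end of the path and C4-O7 measuring 1.41 Å.

The charges are IAO charges and the bond orders are of Wiberg's kind, in the IAO basis, at B3LYP-D3(BJ)/def2-SVP. With that settled, how far have the two new bonds come? C3-C2 has made 45% of its change in bond order at the transition state, and C4-O7 has made 38% of its change in bond order. The two forming bonds have made 42% of their change in bond order on average. The structure also carries a synchronicity of 0.92 at the transition state. Along the path the bonds change in one stage.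

As to the position of the saddle point on the path, the blind forecast that the transition state would be central holds: the transition state is central.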